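Two reactions are drawn: `C[C:7](=[CH2:3])[O:2][CH2:6]/[CH:4]=[CH:9]/c1ccoc1>>C[C:7]([CH2:3][C@H:9](c1ccoc1)[CH:4]=[CH2:6])=[O:2]` and `CC(=O)/[CH:9]=[CH:4]/[CH2:6][O:2][C:7](C)=[CH2:3]>>CC(=O)[C@H:9]([CH2:3][C:7](C)=[O:2])[CH:4]=[CH2:6]`.

One class holds both reactions shown: taken from left to right as drawn, either one is a Claisen-type [3,3]-sigmatropic rearrangement of an allyl vinyl or allyl aryl ether, sulfide or amine.

Both reactions share one framework of labelled atoms. On the left-hand side of each stands an ether: O2 links C6 to C7, C7 bears a methyl group and a double bond to the methylene carbon C3, and C6 is a methylene carbon joined to C4, which is doubly bonded to C9. On the right-hand side of each stands a methyl ketone: C7 is doubly bonded to O2, C3 links C7 to C9, and C4 and C6 form a vinyl unit on C9. The right-hand side has the new bond C3-C9, and the bond O2-C6 is lost. C7-O2 and C6-C4 each rise to a double bond, while C3-C7 and C4-C9 each drop to a single bond.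

The one group that is changed sits on C9. In the 3-furyl member it is a furan ring, bonded to C9 through a ring carbon; in the acetyl member it is an acetyl group, bonded to C9 through its carbonyl carbon. On the left-hand side the group stands on the alkene carbon C9; on the right-hand side it stands on C9 as a saturated carbon that also bears C3, C4 and one hydrogen. In both members, then, the group sits directly on an atom whose bonds change.

Which member has the lower, that is the more negative, reaction energy is said only for differences above 1.0 kcal/mol; right-hand side less left-hand side, taken between the reactant and the product, each at its lowest located minimum: that is either member's reaction energy; the four reaction energies are electronic energies, computed for the gas phase; the same structures, those optimised at B3LYP-D3(BJ)/def2-SVP, are used at both levels.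

At B3LYP-D3(BJ)/def2-SVP the 3-furyl member shows a reaction energy of -14.4 kcal/mol, the acetyl member one of -18.4 kcal/mol: a difference of 4.0 kcal/mol, and the acetyl member lies lower.

At ωB97M-V/def2-TZVP the reaction energy of the 3-furyl member is -16.4 kcal/mol and that of the acetyl member -20.2 kcal/mol: the acetyl member is lower in reaction energy by 3.8 kcal/mol.

Run the acetyl member's reaction forwards and the 3-furyl member's backwards, on paper: the energy of that exchange is the acetyl member's reaction energy less the 3-furyl member's.

From B3LYP-D3(BJ)/def2-SVP to ωB97M-V/def2-TZVP, -2.0 kcal/mol is the shift of the 3-furyl member's reaction energy and -1.8 kcal/mol that of the acetyl member's; the difference was -4.0 kcal/mol and becomes -3.8 kcal/mol: a change of 0.2 kcal/mol.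

For 1,459 pairs from 1,490 reactions of the class, signs aside, the median is 1.1 kcal/mol for a reaction energy's shift and 0.7 kcal/mol for a difference's change, and 1.5 kcal/mol bounds the change in eight pairs out of ten; of 1,071 pairs with a lower member at B3LYP-D3(BJ)/def2-SVP, that member is still the lower at ωB97M-V/def2-TZVP in 929, the other one in 1, and the call is too close in 141; that count includes this pair.

Looking ahead to the next pair of this class, the difference at B3LYP-D3(BJ)/def2-SVP serves as the estimate at ωB97M-V/def2-TZVP, to within 1.5 kcal/mol eight times out of ten; the lower member stays the lower in 929 of 1,071 pairs that can be ranked; for a single reaction energy the median shift is 1.1 kcal/mol, above the difference's 0.7 kcal/mol yet under two times that; agreement between the two settings is counted; the accuracy of either level is a separate matter.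

Held against that rule, this pair's difference changes by 0.2 kcal/mol, within the rule's 1.5 kcal/mol; and the acetyl member keeps the lower reaction energy from B3LYP-D3(BJ)/def2-SVP to ωB97M-V/def2-TZVP.

How often such an estimate holds was counted on some computed cases of the class; for further cases it may hold less often.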